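`CO/[CH:5]=[CH:9]/[CH:1]=[O:3].Clc1ccc([CH:8]=[CH2:6])cc1`

Notes to self: read the drawing before touching any energy. The methoxy group sits on C5, the carbon end of the chain C5, C9, C1, O3, and O3 is the carbonyl oxygen on C1. On the other molecule an aryl ring carrying a chlorine sits on C8, next to the methylene end C6.

The step as drawn: `CO/[CH:5]=[CH:9]/[CH:1]=[O:3].Clc1ccc([CH:8]=[CH2:6])cc1>>CO[C@H:5]1[CH:9]=[CH:1][O:3][C@@H:8](c2ccc(Cl)cc2)[CH2:6]1`. The step drawn here, read from left to right, is a hetero-Diels-Alder reaction of a heterodiene with an alkene.

Two bonds form, C5-C6 and O3-C8, and they close a six-membered ring. C5-C9 drops to a single bond, C1-O3 drops to a single bond, C6-C8 drops to a single bond, and C9-C1 rises to a double bond.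

How hard should this be? The forecaster reasoned that the methoxy group on C5 would blunt the electron-poor character of the heterodiene. It reasoned that the aryl partner would be only a moderate donor, so the frontier orbital match should be mediocre. The forecaster expected help from the aryl ring, which should stabilise positive charge at C8. The forecaster concluded that the barrier should be higher than for a strongly polarized pairing. The forecaster reasoned that the reaction should trade two pi bonds for two new single bonds, one of them carbon-oxygen. It expected lost conjugation in both partners to take back part of that gain.

Now to the calculation. The setting, unless another is named: electronic energy, ωB97M-V/def2-TZVP//B3LYP-D3(BJ)/def2-SVP, the gas phase, with a barrier measured from the separated molecules. The climb to the saddle point comes to a barrier of 25.1 kcal/mol in electronic energy above the separated molecules at ωB97M-V/def2-TZVP//B3LYP-D3(BJ)/def2-SVP in the gas phase. As for the height of that climb, the blind forecast of 22.0 kcal/mol for the barrier in electronic energy above the separated molecules at ωB97M-V/def2-TZVP//B3LYP-D3(BJ)/def2-SVP in the gas phase came out 3.1 kcal/mol too low.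

That is still the bare electronic energy, so the next job is to walk through the other kinds. Zero-point energy is the vibrational energy a molecule keeps even at absolute zero. Including it, the calculation has a barrier of 26.7 kcal/mol in electronic energy with zero-point energy above the separated molecules at ωB97M-V/def2-TZVP//B3LYP-D3(BJ)/def2-SVP in the gas phase. On the geometry's side, going from electronic energy to electronic energy with zero-point energy at B3LYP-D3(BJ)/def2-SVP in the gas phase raises the barrier, counted from the separated molecules, by 1.6 kcal/mol. Enthalpy is the next stop, with a barrier of 25.8 kcal/mol in enthalpy above the separated molecules at ωB97M-V/def2-TZVP//B3LYP-D3(BJ)/def2-SVP in the gas phase. Going from electronic energy to enthalpy at B3LYP-D3(BJ)/def2-SVP in the gas phase moves the barrier, counted from the separated molecules, by 0.7 kcal/mol: the two values count as about the same. Free energy comes after that, and here the entry is a barrier of 40.4 kcal/mol in free energy (harmonic, 1 atm) above the separated molecules at ωB97M-V/def2-TZVP//B3LYP-D3(BJ)/def2-SVP in the gas phase. Going from electronic energy to free energy (harmonic, 1 atm) at B3LYP-D3(BJ)/def2-SVP in the gas phase raises the barrier, counted from the separated molecules, by 15.3 kcal/mol. Treating the low modes differently brings a barrier of 41.1 kcal/mol in free energy (low modes after Grimme, 1 atm) above the separated molecules at ωB97M-V/def2-TZVP//B3LYP-D3(BJ)/def2-SVP in the gas phase. Then the standard state changes, which gives a barrier of 38.5 kcal/mol in free energy (harmonic, 1 M) above the separated molecules at ωB97M-V/def2-TZVP//B3LYP-D3(BJ)/def2-SVP in the gas phase. The last entry in this series, with both changes in place, is a barrier of 39.2 kcal/mol in free energy (low modes after Grimme, 1 M) above the separated molecules at ωB97M-V/def2-TZVP//B3LYP-D3(BJ)/def2-SVP in the gas phase.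

Next, keep the structures and swap the method. One set of structures, the saddle point and the minima on both sides as optimised at B3LYP-D3(BJ)/def2-SVP, gives a barrier in electronic energy above the separated molecules in the gas phase of 18.5 kcal/mol at B3LYP-D3(BJ)/def2-SVP, 21.2 kcal/mol at M06-2X/6-31G(d), 16.2 kcal/mol at PBE0-D3(BJ)/def2-SVP, 24.4 kcal/mol at ωB97X-D/6-311+G(d,p) and 25.1 kcal/mol at ωB97M-V/def2-TZVP. Taking the others in turn, set against B3LYP-D3(BJ)/def2-SVP, M06-2X/6-31G(d)//B3LYP-D3(BJ)/def2-SVP raises the barrier, counted from the separated molecules, by 2.7 kcal/mol; both barriers are in electronic energy in the gas phase. Next on the list, set against B3LYP-D3(BJ)/def2-SVP, PBE0-D3(BJ)/def2-SVP//B3LYP-D3(BJ)/def2-SVP lowers the barrier, counted from the separated molecules, by 2.3 kcal/mol; both barriers are in electronic energy in the gas phase. The remaining comparison: set against B3LYP-D3(BJ)/def2-SVP, ωB97X-D/6-311+G(d,p)//B3LYP-D3(BJ)/def2-SVP raises the barrier, counted from the separated molecules, by 5.9 kcal/mol; both barriers are in electronic energy in the gas phase.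

Now where the step leads. The step ends with a -22.1 kcal/mol reaction energy in electronic energy between the separate, relaxed molecules of the two sides at ωB97M-V/def2-TZVP//B3LYP-D3(BJ)/def2-SVP in the gas phase. The blind forecast of -26.0 kcal/mol for the reaction energy in electronic energy between the separate, relaxed molecules of the two sides at ωB97M-V/def2-TZVP//B3LYP-D3(BJ)/def2-SVP in the gas phase came out 3.9 kcal/mol too low. The path spans a -15.7 kcal/mol reaction energy in electronic energy between the minima at the two ends of the path at ωB97M-V/def2-TZVP//B3LYP-D3(BJ)/def2-SVP in the gas phase. Its counterpart is a -10.3 kcal/mol reaction energy in electronic energy between the minima at the two ends of the path at B3LYP-D3(BJ)/def2-SVP in the gas phase.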